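Notes to self on what a quoted barrier stands for, using the step `CN(C)/[CH:5]=[CH:6]/[CH:7]=[CH2:8].C[N:1]=[O:2]>>CN(C)[C@H:5]1[CH:6]=[CH:7][CH2:8][N:1](C)[O:2]1`.

Bonds to begin with. C8-N1 forms and C5-O2 forms. C8-C7 drops to a single bond, C6-C5 drops to a single bond, and N1-O2 drops to a single bond as well. C7-C6 rises to a double bond. The diene `[CH2:8]=[CH:7]/[CH:6]=[CH:5]/N(C)C` carries a dimethylamino group on C5, and its partner `C[N:1]=[O:2]` carries a methyl group on N1. The product `CN1CC=C[C@H](N(C)C)O1` is a six-membered ring with nitrogen and oxygen next to each other. At the transition state the reacting atoms form a ring of six atoms, and its shape is exo.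

There is a single saddle point here, yet many numbers can be quoted for it. How high is it, and in which kind of energy? What does each correction do to the number? What do other levels give on the same geometries?

Convention, stated once: what follows is electronic energy at ωB97M-V/def2-TZVP on geometries from B3LYP-D3(BJ)/def2-SVP in the gas phase wherever nothing else is named, with each barrier counted from the separated molecules. With that fixed, the starting number for the saddle point is a 15.9 kcal/mol barrier in electronic energy above the separated molecules at ωB97M-V/def2-TZVP//B3LYP-D3(BJ)/def2-SVP in the gas phase.

Now the ladder of energy kinds. With vibrations in their ground state included, I get an 18.3 kcal/mol barrier in electronic energy with zero-point energy above the separated molecules at ωB97M-V/def2-TZVP//B3LYP-D3(BJ)/def2-SVP in the gas phase. The enthalpy of activation is the enthalpy of the transition state minus the enthalpy of the reactants, thermal terms included. For this step it comes out as a 17.2 kcal/mol barrier in enthalpy above the separated molecules at ωB97M-V/def2-TZVP//B3LYP-D3(BJ)/def2-SVP in the gas phase. The next rung is a 31.3 kcal/mol barrier in free energy (harmonic, 1 atm) above the separated molecules at ωB97M-V/def2-TZVP//B3LYP-D3(BJ)/def2-SVP in the gas phase. As for the size of that correction, going from electronic energy to free energy (harmonic, 1 atm) at B3LYP-D3(BJ)/def2-SVP in the gas phase raises the barrier, counted from the separated molecules, by 15.4 kcal/mol. Treating the low modes differently leads to a 31.6 kcal/mol barrier in free energy (low modes after Grimme, 1 atm) above the separated molecules at ωB97M-V/def2-TZVP//B3LYP-D3(BJ)/def2-SVP in the gas phase.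

Then the level of theory, geometries untouched. Side by side, on the geometries optimised at B3LYP-D3(BJ)/def2-SVP, the saddle point's and those of the minima on both sides, the barrier in electronic energy above the separated molecules in the gas phase comes to 6.4 kcal/mol at B3LYP-D3(BJ)/def2-SVP, 6.2 kcal/mol at PBE0-D3(BJ)/def2-SVP, 8.9 kcal/mol at PBE0-D3(BJ)/def2-TZVP and 15.9 kcal/mol at ωB97M-V/def2-TZVP. Against the geometry's own level, going from B3LYP-D3(BJ)/def2-SVP to PBE0-D3(BJ)/def2-SVP//B3LYP-D3(BJ)/def2-SVP, in electronic energy in the gas phase, moves the barrier, counted from the separated molecules, by 0.2 kcal/mol, which counts as about the same. With the other basis, going from B3LYP-D3(BJ)/def2-SVP to PBE0-D3(BJ)/def2-TZVP//B3LYP-D3(BJ)/def2-SVP, in electronic energy in the gas phase, raises the barrier, counted from the separated molecules, by 2.5 kcal/mol.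

Back to the standard state, which I left for the end of the free-energy entries. With the Grimme treatment kept, the computed value is a 29.7 kcal/mol barrier in free energy (low modes after Grimme, 1 M) above the separated molecules at ωB97M-V/def2-TZVP//B3LYP-D3(BJ)/def2-SVP in the gas phase. The harmonic entry for the same standard state is a 29.4 kcal/mol barrier in free energy (harmonic, 1 M) above the separated molecules at ωB97M-V/def2-TZVP//B3LYP-D3(BJ)/def2-SVP in the gas phase.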